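Which groups sit on the atoms that react? The six-membered ring of `C[c:6]1[n:5][n:7][cH:8][n:2][n:1]1` holds four nitrogens and two carbons opposite each other: C6 bears a methyl group and C8 bears a hydrogen. In `[CH2:4]=[CH:9]CCC` the double bond joins C9, which bears a propyl group, to C4, a methylene end. The drawing also settles the connectivity: C6-C9 and C8-C4 are the two new bonds. N5-N7 and N1-N2 each rise to a double bond, and these two units bridge C6 and C8 in `CCC[C@H]1C[C@H]2N=N[C@]1(C)N=N2`. What remains open is the cost.

From the structures alone, what should the climb be? The forecaster pictured the nitrogen-rich ring as the electron-poor partner and the alkene as a weak donor. It expected the methyl group on C6 to slow the addition slightly. It reasoned that the new C6-C9 bond would pair the two more substituted ends and cost a little extra. It thought the propyl group on C9 would help electronically, but that its size would offset the help. For the reaction energy, the forecaster reasoned that two strong sigma bonds would form while a carbon-carbon pi bond and the stabilisation of the ring would be lost. It judged the two azo units to be of small benefit and concluded that the step should be clearly downhill.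

What exactly does a number here count? Barriers are counted from the separated molecules; unless something else is named they are given in electronic energy, in the gas phase, at ωB97M-V/def2-TZVP//B3LYP-D3(BJ)/def2-SVP.

How high is the saddle point, then? The calculation finds a barrier in electronic energy above the separated molecules at ωB97M-V/def2-TZVP//B3LYP-D3(BJ)/def2-SVP in the gas phase that comes to 13.1 kcal/mol. The blind forecast of 22.0 kcal/mol for the barrier in electronic energy above the separated molecules at ωB97M-V/def2-TZVP//B3LYP-D3(BJ)/def2-SVP in the gas phase lies 8.9 kcal/mol over the calculated value.

What of the balance between the two sides? Computed for the whole step, the answer is a reaction energy of -26.4 kcal/mol in electronic energy between the separate, relaxed molecules of the two sides at ωB97M-V/def2-TZVP//B3LYP-D3(BJ)/def2-SVP in the gas phase. The blind forecast of -18.0 kcal/mol for the reaction energy in electronic energy between the separate, relaxed molecules of the two sides at ωB97M-V/def2-TZVP//B3LYP-D3(BJ)/def2-SVP in the gas phase lies 8.4 kcal/mol over the calculated value.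

Does the barrier stay put when the level changes? On the geometries optimised at B3LYP-D3(BJ)/def2-SVP, the saddle point's and those of the minima on both sides, the barrier in electronic energy above the separated molecules in the gas phase comes to 9.2 kcal/mol at B3LYP-D3(BJ)/def2-SVP, 12.6 kcal/mol at ωB97X-D/6-311+G(d,p), 15.0 kcal/mol at ωB97X-D/def2-TZVP and 13.1 kcal/mol at ωB97M-V/def2-TZVP. What does each replacement amount to? Going from B3LYP-D3(BJ)/def2-SVP to ωB97X-D/6-311+G(d,p)//B3LYP-D3(BJ)/def2-SVP, in electronic energy in the gas phase, raises the barrier, counted from the separated molecules, by 3.4 kcal/mol. Likewise, going from B3LYP-D3(BJ)/def2-SVP to ωB97X-D/def2-TZVP//B3LYP-D3(BJ)/def2-SVP, in electronic energy in the gas phase, raises the barrier, counted from the separated molecules, by 5.8 kcal/mol.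

Last, what does a surrounding continuum do? The first solvent comes in two treatments: going from the gas phase to a conductor-like polarizable continuum model of acetonitrile at B3LYP-D3(BJ)/def2-SVP, in electronic energy, lowers the barrier, counted from the separated molecules, by 1.1 kcal/mol, and going from the gas phase to the SMD (solvation model based on density) continuum model of acetonitrile at B3LYP-D3(BJ)/def2-SVP, in electronic energy, moves the barrier, counted from the separated molecules, by 0.6 kcal/mol, which counts as about the same. Then a second solvent, in the same two treatments: going from the gas phase to a conductor-like polarizable continuum model of toluene at B3LYP-D3(BJ)/def2-SVP, in electronic energy, moves the barrier, counted from the separated molecules, by 0.5 kcal/mol, which counts as about the same, and going from the gas phase to the SMD (solvation model based on density) continuum model of toluene at B3LYP-D3(BJ)/def2-SVP, in electronic energy, raises the barrier, counted from the separated molecules, by 2.3 kcal/mol.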